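Let us put the drawing on the board: `CS(=O)(=O)[C:7]([CH:3]=[CH2:1])=[CH2:4].Clc1ccccc1[CH:8]=[O:6]>>CS(=O)(=O)[C:7]1=[CH:3][CH2:1][O:6][C@@H:8](c2ccccc2Cl)[CH2:4]1`. The diene `[CH2:1]=[CH:3][C:7](=[CH2:4])S(C)(=O)=O` carries a methylsulfonyl group on C7, between C3 and C4. The aldehyde `[O:6]=[CH:8]c1ccccc1Cl` has a 2-chlorophenyl group on C8. Swap that aldehyde for `[O:6]=[CH:8]c1cccc(F)c1` and the group on C8 is 3-fluorophenyl, while the diene stays as drawn. The change sits directly on an atom that gains a bond: C4-C8 forms at that carbon, and C1-O6 forms at the other end of the diene. In the 2-chlorophenyl group the chlorine stands on the ring carbon adjacent to the point of attachment; in the 3-fluorophenyl group the fluorine stands one carbon beyond that.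

What does the swap do to the barrier? What happens at C8 itself, and at O6? Where does each reaction end?

We need our convention on the board now: unless the sentence names something else, read every energy as electronic energy at ωB97M-V/def2-TZVP on geometries from B3LYP-D3(BJ)/def2-SVP in the gas phase and every barrier as measured from the separated molecules. For the swap on C8, from the 2-chlorophenyl member to the 3-fluorophenyl member the barrier in electronic energy above the separated molecules at ωB97M-V/def2-TZVP//B3LYP-D3(BJ)/def2-SVP in the gas phase goes up by 2.6 kcal/mol, from 20.6 kcal/mol to 23.2 kcal/mol.

Now we look at the transition states. In the 2-chlorophenyl member the reacting atoms form a ring of six atoms, endo. In the 3-fluorophenyl member they form a ring of six atoms, endo. We ask about C4-C8 to begin with, the bond at the carbon bearing the varied group, and then turn to C1-O6. We write one definition beside them: bond orders are Wiberg bond orders in the IAO basis, at B3LYP-D3(BJ)/def2-SVP. Setting the two members side by side, the two members are about the same in the C4-C8 distance, the C1-O6 distance, the mean share of their change in bond order that the two forming bonds have made and the synchronicity, all at the transition state.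

Which of the two forming bonds has come further in each member? At the transition state of the 2-chlorophenyl member, C1-O6 and C4-C8 are about equally far along. Likewise, at the transition state of the 3-fluorophenyl member, C1-O6 and C4-C8 are about equally far along. And where does the saddle point stand on the path? The transition state is central in both members.

Now the ends of the two paths, `CS(=O)(=O)[C:7]1=[CH:3][CH2:1][O:6][C@@H:8](c2ccccc2Cl)[CH2:4]1` and `CS(=O)(=O)[C:7]1=[CH:3][CH2:1][O:6][C@H:8](c2cccc(F)c2)[CH2:4]1`. Each product is a six-membered ring holding O6, and in the drawing C7-C3 rises to a double bond, while C1-C3, C4-C7 and O6-C8 drop to single bonds. For the energy of the whole step, the reaction energy in electronic energy between the separate, relaxed molecules of the two sides at ωB97M-V/def2-TZVP//B3LYP-D3(BJ)/def2-SVP in the gas phase for the 3-fluorophenyl member, -28.4 kcal/mol, is higher than that for the 2-chlorophenyl member, -30.3 kcal/mol.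

We close with the pair of barriers a second time: the barrier in electronic energy above the separated molecules at B3LYP-D3(BJ)/def2-SVP in the gas phase for the 2-chlorophenyl member, 13.3 kcal/mol, is lower than that for the 3-fluorophenyl member, 16.0 kcal/mol.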